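The starting molecule, `CC(=O)[C:7]1=[C:2](Cl)[C:8](=O)[C:6](=[O:1])[N:4]1C`, is a five-membered ring. A methyl group sits on N4, and an acetyl group sits on the neighbouring C7. C2 carries the chlorine, C8 bears a carbonyl oxygen, and C6 carries O1 and stands between C8 and N4. The full step is `CC(=O)[C:7]1=[C:2](Cl)[C:8](=O)[C:6](=[O:1])[N:4]1C>>CC(=O)/[C:7]([C:2](Cl)=[C:8]=O)=[N:4]\C.[C-:6]#[O+:1]`. The step drawn here, read from left to right, is a loss of carbon monoxide from a pyrrole-2,3-dione to an imidoylketene. Two bonds break, N4-C6 and C6-C8, and C6 leaves with O1 as carbon monoxide, `[C-]#[O+]`. N4, C7, C2 and C8 stay behind in the open chain of `C/[N:4]=[C:7](\C(C)=O)[C:2](Cl)=[C:8]=O`. In that chain N4-C7 rises to a double bond, C2-C7 drops to a single bond and C8-C2 rises to a double bond, while in the carbon monoxide C6-O1 rises to a triple bond.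

From the structures one would expect C6-C8 to stretch first, because it joins two carbonyl carbons and should be weak. The forecaster reasoned that the nitrogen lone pair stiffened N4-C6, and that this bond should release later. The barrier should carry the cost of giving up that donation, the forecaster reasoned. The forecaster judged that a climbing step with this much reorganisation should place its transition state in a central position. The cleavage should run in one stage.

Two conventions apply from here on. What follows is electronic energy at B3LYP-D3(BJ)/def2-SVP in the gas phase, with each barrier counted from the minimum at the reactant end of the path, wherever nothing else is named. Likewise, the charges are IAO charges and the bond orders are of Wiberg's kind, in the IAO basis.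

The bonds to watch along the climb are N4-C6 and C6-C8. Once 26% of the stretch of the path in which the bonds change lies behind, the electronic energy at B3LYP-D3(BJ)/def2-SVP in the gas phase has come to 29.5 kcal/mol above the minimum at the reactant end of the path; N4-C6 measures 1.61 Å (bond order 0.85), C6-C8 measures 1.88 Å (0.66).

Where does the transition state lie? The transition state comes at 65% of the stretch of the path in which the bonds change. The blind forecast that the transition state would be central does not hold: at the transition state the two breaking bonds stand, on average, at 78% of their change in bond order; under 40% counts as early and over 60% as late, so it is late; the per cent of the stretch measures something else, the place on the way.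

How high does it stand? The calculation arrives at a 46.5 kcal/mol barrier in electronic energy above the minimum at the reactant end of the path at ωB97M-V/def2-TZVP//B3LYP-D3(BJ)/def2-SVP in the gas phase. For the energies of the path itself, the climb comes out as a 50.8 kcal/mol barrier in electronic energy above the minimum at the reactant end of the path at B3LYP-D3(BJ)/def2-SVP in the gas phase. The blind forecast of 36.0 kcal/mol for the barrier in electronic energy above the minimum at the reactant end of the path at B3LYP-D3(BJ)/def2-SVP in the gas phase was 14.8 kcal/mol too low.

Do N4-C6 and C6-C8 change together or one after the other? The blind forecast that C6-C8 would change before N4-C6 along the path has the numbers leaning for it: the lengths and bond orders put C6-C8 ahead, though not by enough on every measure for a firm call. On the form of the profile, the forecast that the path would run in one stage holds: the path runs in one stage.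

Back to the bonds N4-C6 and C6-C8: once 74% of the stretch of the path in which the bonds change lies behind, the electronic energy at B3LYP-D3(BJ)/def2-SVP in the gas phase has come to 50.4 kcal/mol above the minimum at the reactant end of the path; N4-C6 measures 2.28 Å (bond order 0.19), C6-C8 measures 2.47 Å (0.13). From the point at 74% of that stretch the energy has 6.9 kcal/mol yet to fall to the minimum at the product end of the path. The step carries a 43.5 kcal/mol reaction energy in electronic energy between the minima at the two ends of the path at B3LYP-D3(BJ)/def2-SVP in the gas phase. This step's reaction energy is better taken from ωB97M-V/def2-TZVP, which on the same geometries gives +33.3 kcal/mol.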